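`CC(C)c1cc[n:6]cc1.C[C:4](=[O:9])[O:2][OH:3]`

The ring nitrogen N6 of `CC(C)c1cc[n:6]cc1` carries no substituent, both ring carbons beside it bear hydrogen, and the isopropyl group stands on the ring carbon opposite N6. In `C[C:4](=[O:9])[O:2][OH:3]`, O3 bears H3 and is joined to O2, and O2 is joined to C4, which also carries a methyl group and the doubly bonded O9. The step as drawn is `CC(C)c1cc[n:6]cc1.C[C:4](=[O:9])[O:2][OH:3]>>CC(C)c1cc[n+:6]([O-:3])cc1.C[C:4]([OH:9])=[O:2]`. As drawn, from left to right, this step is an oxidation of a pyridine at nitrogen to its N-oxide by a peracid. Two bonds break, O3-O2 and O3-H3, and two form, N6-O3 and H3-O9. The oxygen that passes to nitrogen is O3, the one that carried H3, while O2 stays on C4. O2-C4 rises to a double bond, and C4-O9 drops to a single bond. In `CC(C)c1cc[n+:6]([O-:3])cc1`, N6 bears O3, with a formal positive charge on N6 and a formal negative charge on O3. The other product, `C[C:4](=[O:2])[OH:9]`, is a carboxylic acid with O2 as its carbonyl oxygen and O9 as its hydroxyl oxygen. Both barriers are electronic energies in the gas phase, counted from the separated molecules, on geometries from B3LYP-D3(BJ)/def2-SVP. This step's barrier reads 11.6 kcal/mol at B3LYP-D3(BJ)/def2-SVP and 21.8 kcal/mol at ωB97M-V/def2-TZVP, a move by +10.2 kcal/mol. The median move among 58 steps of its class computed alike is +10.6 kcal/mol; eight of ten are found in the span from +10.1 kcal/mol to +12.0 kcal/mol: this step lies inside that span. What carries over to a next step computed alike is the barrier at B3LYP-D3(BJ)/def2-SVP plus the class's median, with an allowance of 1.4 kcal/mol, as an estimate of the barrier at ωB97M-V/def2-TZVP: no fewer than eight of ten counted steps lay within the allowance. With nothing added this step's barriers at B3LYP-D3(BJ)/def2-SVP and at ωB97M-V/def2-TZVP lie 10.2 kcal/mol apart; the sum comes to 22.2 kcal/mol with the median, 0.4 kcal/mol away: within the allowance. This step belongs to the 58 steps counted.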